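The step `O=C(C(F)(F)F)/[C:9](=[CH:1]\COC[CH:6]=[CH2:3])[CH:7]=[CH2:5]>>O=C(C(F)(F)F)[C:9]1=[CH:7][CH2:5][CH2:3][C@H:6]2COC[C@H:1]21` has to make two new bonds, C1-C6 and C5-C3. C1-C9, C7-C5 and C6-C3 each drop to a single bond, and C9-C7 rises to a double bond. The step drawn here, read from left to right, is an intramolecular Diels-Alder reaction. The reactant links C1 to C6 through a chain of two methylene groups with the ether oxygen between them, and the trifluoromethyl ketone group stays on C9 throughout. The product carries a six-membered carbon ring fused to a five-membered ring that holds the ether oxygen. The transition state has the cis shape: the two rings meet at a reacting carbon-carbon bond, and the two atoms on its carbons that lie in neither ring are on the same side of that bond.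

How high is the saddle point on the way to this product? And how far does the answer depend on the kind of energy quoted and on the point from which the count begins? The setting, unless another is named: electronic energy, ωB97M-V/def2-TZVP//B3LYP-D3(BJ)/def2-SVP, the gas phase, with a barrier measured from the reactant at its lowest located minimum. The calculation finds a 25.4 kcal/mol barrier in electronic energy above the reactant at its lowest located minimum at ωB97M-V/def2-TZVP//B3LYP-D3(BJ)/def2-SVP in the gas phase.

What happens to this number once vibrations enter? Zero-point energy is the vibrational energy that a molecule retains at absolute zero. With this term included, the step has a 26.3 kcal/mol barrier in electronic energy with zero-point energy above the reactant at its lowest located minimum at ωB97M-V/def2-TZVP//B3LYP-D3(BJ)/def2-SVP in the gas phase. The barrier, counted from the reactant at its lowest located minimum, moves by 0.9 kcal/mol when electronic energy with zero-point energy takes the place of electronic energy at B3LYP-D3(BJ)/def2-SVP in the gas phase: the two values count as about the same.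

Enthalpy is the next kind of energy, and the step then shows a 25.0 kcal/mol barrier in enthalpy above the reactant at its lowest located minimum at ωB97M-V/def2-TZVP//B3LYP-D3(BJ)/def2-SVP in the gas phase. The barrier, counted from the reactant at its lowest located minimum, moves by 0.4 kcal/mol when enthalpy takes the place of electronic energy at B3LYP-D3(BJ)/def2-SVP in the gas phase: the two values count as about the same.

Where does the barrier stand in free energy? The harmonic treatment places it as a 28.5 kcal/mol barrier in free energy (harmonic, 1 atm) above the reactant at its lowest located minimum at ωB97M-V/def2-TZVP//B3LYP-D3(BJ)/def2-SVP in the gas phase. The barrier, counted from the reactant at its lowest located minimum, rises by 3.1 kcal/mol when free energy (harmonic, 1 atm) takes the place of electronic energy at B3LYP-D3(BJ)/def2-SVP in the gas phase. Treating the low modes after Grimme yields a 27.9 kcal/mol barrier in free energy (low modes after Grimme, 1 atm) above the reactant at its lowest located minimum at ωB97M-V/def2-TZVP//B3LYP-D3(BJ)/def2-SVP in the gas phase. The barrier, counted from the reactant at its lowest located minimum, rises by 2.5 kcal/mol when free energy (low modes after Grimme, 1 atm) takes the place of electronic energy at B3LYP-D3(BJ)/def2-SVP in the gas phase.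

The standard state is the last term to vary. The harmonic treatment now shows a 28.5 kcal/mol barrier in free energy (harmonic, 1 M) above the reactant at its lowest located minimum at ωB97M-V/def2-TZVP//B3LYP-D3(BJ)/def2-SVP in the gas phase. The Grimme treatment shows a 27.9 kcal/mol barrier in free energy (low modes after Grimme, 1 M) above the reactant at its lowest located minimum at ωB97M-V/def2-TZVP//B3LYP-D3(BJ)/def2-SVP in the gas phase.

From where is the climb counted? The barriers so far share the zero named at the outset. The minimum at the reactant end of the path is a starting point of its own, and from it the calculation gives a 20.5 kcal/mol barrier in electronic energy above the minimum at the reactant end of the path at ωB97M-V/def2-TZVP//B3LYP-D3(BJ)/def2-SVP in the gas phase.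

Where does the step lead? The step has a reaction energy that comes to -42.3 kcal/mol in electronic energy between the minima at the two ends of the path at ωB97M-V/def2-TZVP//B3LYP-D3(BJ)/def2-SVP in the gas phase. The calculation also gives a reaction energy that comes to -39.9 kcal/mol in electronic energy between the minima at the two ends of the path at B3LYP-D3(BJ)/def2-SVP in the gas phase.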